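Which groups sit on the reacting atoms? Four furans are drawn here, `Br[c:7]1[cH:8][cH:5][cH:4]o1`, `Cl[c:7]1[cH:8][cH:5][cH:4]o1`, `CO[c:7]1[cH:8][cH:5][cH:4]o1` and `CS[c:7]1[cH:8][cH:5][cH:4]o1`, and each carries one group on C7, a ring carbon bonded directly to the ring oxygen. The other ring carbon bonded to that oxygen is C4, and it bears a hydrogen. Between them lie C8 and C5, each with a hydrogen, C8 next to C7 and C5 next to C4. The partner in every case is `[CH2:2]=[CH:1]C(=O)C(F)(F)F`. Its two alkene carbons are C1 and C2. C2 is the methylene end, and C1 bears a hydrogen and the ketone carbonyl, whose other side holds the trifluoromethyl group. So the varied group stands on the atom that meets the methylene end, and the ketone stands on the atom that meets C4.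

Which bonds change? Drawn for the bromo member, the reaction is `Br[c:7]1o[cH:4][cH:5][cH:8]1.O=C(C(F)(F)F)[CH:1]=[CH2:2]>>O=C(C(F)(F)F)[C@@H:1]1[C@H:4]2O[C@:7](Br)([CH:8]=[CH:5]2)[CH2:2]1`. The labels of the reacting atoms are the same in the other three. Two bonds form, C7-C2 and C4-C1. C2-C1 drops to a single bond. C7-C8 drops to a single bond, C5-C4 drops to a single bond, and C8-C5 rises to a double bond. At the transition state the reacting atoms C7, C2, C1, C4, C5 and C8 form a ring of six atoms. In the product the ring oxygen bridges C4 and C7, and C7 is a bridgehead that still holds its group.

What differs from member to member? Only the group on C7. In the bromo member and the chloro member the atom on C7 is a halogen, bonded to that carbon and to nothing else. In the methoxy member and the methylthio member it is an oxygen or a sulfur, and that atom carries a methyl group in turn. As drawn, the series therefore falls into two pairs: two halogens, and two groups with a methyl behind the first atom.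

From the structures alone, what would these groups do to the barrier? The forecaster reasoned that the partner was strongly poor in electrons. It reasoned that the barrier would fall as the furan became richer in electrons and its highest occupied orbital rose. The forecaster expected that the methoxy group would give the lowest barrier, as the strongest donor through its lone pair into the ring. The forecaster thought that the methylthio group would come second, because the lone pair of sulfur would overlap less well with the carbon framework. The forecaster judged that the two halogens would have the higher barriers, because they would withdraw from the ring and donate only weakly in return. The forecaster argued that chlorine would give back a little more density than bromine, and that the chloro member would stay below the bromo member.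

How high are the barriers? The level is ωB97M-V/def2-TZVP//B3LYP-D3(BJ)/def2-SVP in the gas phase and the energies are given in electronic energy, unless something else is named; a barrier is counted from the separated molecules. The blind forecast that the barriers would rise in the order the methoxy member, the methylthio member, the chloro member and the bromo member stays open: the calculation does not settle it: in rising order of the barrier in electronic energy above the separated molecules at ωB97M-V/def2-TZVP//B3LYP-D3(BJ)/def2-SVP in the gas phase: the bromo member, 12.9 kcal/mol, and the chloro member, 13.0 kcal/mol, and the methoxy member, 13.2 kcal/mol, and the methylthio member, 13.8 kcal/mol, about the same. The four members span a range of 0.9 kcal/mol between the lowest and the highest value of the barrier in electronic energy above the separated molecules at ωB97M-V/def2-TZVP//B3LYP-D3(BJ)/def2-SVP in the gas phase in the series.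

Does another quantity separate the members? The reaction energy is the first candidate. In the calculation, in rising order of the reaction energy in electronic energy between the separate, relaxed molecules of the two sides at ωB97M-V/def2-TZVP//B3LYP-D3(BJ)/def2-SVP in the gas phase: the chloro member, -17.5 kcal/mol, and the methoxy member, -17.5 kcal/mol, and the bromo member, -17.4 kcal/mol, about the same; the methylthio member, -15.6 kcal/mol.

Next comes the inside of the transition state. The bond orders are of Wiberg's kind, in the IAO basis and the charges are IAO charges, at B3LYP-D3(BJ)/def2-SVP. How far have the two new bonds come there? Take the halogen pair in turn. C7-C2 has covered 57% of the way to its product bond order at the transition state of the bromo member, and C4-C1 has covered 21% of the way to its product bond order. C7-C2 has covered 57% of the way to its product bond order at the transition state of the chloro member, and C4-C1 has covered 22% of the way to its product bond order. The pair with oxygen and sulfur on the ring comes next. C7-C2 has covered 56% of the way to its product bond order at the transition state of the methoxy member, and C4-C1 has covered 26% of the way to its product bond order. C7-C2 has covered 60% of the way to its product bond order at the transition state of the methylthio member, and C4-C1 has covered 22% of the way to its product bond order.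

Where on the path does each transition state lie? For the halogen pair, the transition state of the bromo member is early, and the transition state of the chloro member is early. For the other pair, the transition state of the methoxy member is central, and the transition state of the methylthio member is central.

Which charges do the reacting carbons carry? The varied group stands on C7, and the comparison starts at that atom. In the optimised structures, in rising order of the charge on C7 at the transition state: the methylthio member, 0.08 e; the bromo member, 0.12 e; the chloro member, 0.17 e; the methoxy member, 0.38 e. For the methylene end of the partner, in rising order of the charge on C2 at the transition state: the methoxy member, -0.26 e; the bromo member, -0.23 e, and the chloro member, -0.23 e, and the methylthio member, -0.23 e, about the same. The other new bond joins C4 and C1, and its two atoms are best read as pairs. The calculation places 0.08 e on C4 at the transition state of the bromo member and -0.25 e on C1. Beside these stand 0.08 e on C4 at the transition state of the chloro member and -0.25 e on C1. Then come 0.07 e on C4 at the transition state of the methoxy member and -0.24 e on C1. The remaining pair is 0.09 e on C4 at the transition state of the methylthio member and -0.25 e on C1.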